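What can be said before any energy is claimed? Two identical molecules meet, `O=[C:6]=[CH:7]Br` and `O=[C:2]=[CH:5]Br`. In the first, C6 carries the oxygen and C7 next to it carries a bromine and a hydrogen. In the second, C2 and C5 repeat that arrangement. The product is drawn as `O=[C:2]1[C@H:7](Br)[C:6](=O)[C@H:5]1Br`, a four-membered ring. For that ring, C7-C2 and C6-C5 are the new bonds, while C7-C6 drops to a single bond and C5-C2 drops to a single bond. C7 and C5 each stand between the two carbons that keep their oxygen.

The saddle point of this step and the minima on both sides were optimised at B3LYP-D3(BJ)/def2-SVP, and every other level here is a single point on those geometries. Three things have to be known. How high is the barrier? How far does its number depend on the level named? What does the reaction energy come to at each level? Unless something else is named, an energy here is an electronic energy at B3LYP-D3(BJ)/def2-SVP in the gas phase, and a barrier is counted from the separated molecules.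

The shifts need checking one level at a time. To begin, the calculation says that in electronic energy in the gas phase, the change from B3LYP-D3(BJ)/def2-SVP to B3LYP/6-31G(d)//B3LYP-D3(BJ)/def2-SVP raises the barrier, counted from the separated molecules, by 3.7 kcal/mol. Keeping that basis set, in electronic energy in the gas phase, the change from B3LYP-D3(BJ)/def2-SVP to B3LYP-D3(BJ)/6-31G(d)//B3LYP-D3(BJ)/def2-SVP lowers the barrier, counted from the separated molecules, by 1.8 kcal/mol. Next stands a level with another functional and another basis set: in electronic energy in the gas phase, the change from B3LYP-D3(BJ)/def2-SVP to M06-2X/def2-TZVP//B3LYP-D3(BJ)/def2-SVP raises the barrier, counted from the separated molecules, by 5.1 kcal/mol. One further functional remains, on two basis sets. On the first of them, in electronic energy in the gas phase, the change from B3LYP-D3(BJ)/def2-SVP to ωB97X-D/def2-SVP//B3LYP-D3(BJ)/def2-SVP raises the barrier, counted from the separated molecules, by 4.5 kcal/mol. On the second, in electronic energy in the gas phase, the change from B3LYP-D3(BJ)/def2-SVP to ωB97X-D/def2-TZVP//B3LYP-D3(BJ)/def2-SVP raises the barrier, counted from the separated molecules, by 5.6 kcal/mol.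

A shift is a difference, and a sceptic also wants the values themselves. What is the height of the barrier at each level? In the calculation, the barrier in electronic energy above the separated molecules in the gas phase, always with the saddle point and the minima on both sides as optimised at B3LYP-D3(BJ)/def2-SVP, comes to 12.0 kcal/mol at B3LYP-D3(BJ)/def2-SVP, 15.7 kcal/mol at B3LYP/6-31G(d), 10.2 kcal/mol at B3LYP-D3(BJ)/6-31G(d), 17.0 kcal/mol at M06-2X/def2-TZVP, 16.4 kcal/mol at ωB97X-D/def2-SVP and 17.6 kcal/mol at ωB97X-D/def2-TZVP.

That leaves the other end of the step. How far below the two separated molecules does the product lie? For the geometry's own level, the calculation has a reaction energy in electronic energy between the separate, relaxed molecules of the two sides at B3LYP-D3(BJ)/def2-SVP in the gas phase that comes to -32.2 kcal/mol. Next comes a reaction energy in electronic energy between the separate, relaxed molecules of the two sides at B3LYP/6-31G(d)//B3LYP-D3(BJ)/def2-SVP in the gas phase that comes to -29.6 kcal/mol, and then a reaction energy in electronic energy between the separate, relaxed molecules of the two sides at B3LYP-D3(BJ)/6-31G(d)//B3LYP-D3(BJ)/def2-SVP in the gas phase that comes to -35.1 kcal/mol. After these stands a reaction energy in electronic energy between the separate, relaxed molecules of the two sides at M06-2X/def2-TZVP//B3LYP-D3(BJ)/def2-SVP in the gas phase that comes to -28.2 kcal/mol. The last two are a reaction energy in electronic energy between the separate, relaxed molecules of the two sides at ωB97X-D/def2-SVP//B3LYP-D3(BJ)/def2-SVP in the gas phase that comes to -36.2 kcal/mol and a reaction energy in electronic energy between the separate, relaxed molecules of the two sides at ωB97X-D/def2-TZVP//B3LYP-D3(BJ)/def2-SVP in the gas phase that comes to -30.5 kcal/mol.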